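Question: how does the four-membered ring of `CC1(C)C(=O)NC1=O` come apart into `CC(C)=C=O` and `N=C=O`, in what sequence do its ring bonds change, and how high is the barrier?

Start from the structure as drawn, `C[C:1]1(C)[C:6](=O)[NH:7][C:8]1=O`. The ring has four atoms: C1, C6, N7 and C8. C1 carries two methyl groups. C6 and C8 are both carbonyl carbons, each bonded to C1 on one side and to N7 on the other. N7 bears one hydrogen and sits between the two carbonyl groups. To reach the products, C1-C8 breaks and N7-C6 breaks. C1 and C6 stay joined and end up in the dimethylketene, where C1-C6 rises to a double bond. N7 and C8 stay joined and end up in the isocyanic acid, where N7-C8 rises to a double bond. The reacting atoms at the transition state form a ring of four atoms.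

From the structures alone, the forecaster reasoned that such a ring opening would pass a single saddle without a resting intermediate, with the two breaking bonds changing at different rates. The forecaster argued that the two methyl groups on C1 should make C1-C8 the weakest bond of the ring, so that it would stretch first. The forecaster thought that N7-C6 would resist cleavage since the lone pair on nitrogen should give it partial double-bond character, and that it would let go last. It reasoned that the transition state would sit midway along the bond changes. The forecaster expected a high barrier for breaking two ring bonds with no catalyst, and it reasoned that the stability of the two cumulated products should reduce it somewhat.

Now the calculation. Two conventions apply throughout: by bond order is meant the Wiberg bond order in the IAO basis, and what follows is electronic energy at B3LYP-D3(BJ)/def2-SVP in the gas phase wherever nothing else is named, with each barrier counted from the minimum at the reactant end of the path.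

Follow the path from the reactant end and look at both breaking bonds side by side. On the way up, at 26% of the stretch of the path in which the bonds change the electronic energy at B3LYP-D3(BJ)/def2-SVP in the gas phase is 32.5 kcal/mol above the minimum at the reactant end of the path, with C1-C8 at 1.56 Å (bond order 0.84), N7-C6 at 1.87 Å (0.63). Next, where does the top of the path lie? The transition state comes at 65% of the stretch of the path in which the bonds change. As for its position: the blind forecast that the transition state would be central does not hold: judged by how far the bond changes have come, the transition state is late. Beyond the top the thing to watch is the bond between C1 and C8, and at 77% of the stretch of the path in which the bonds change the electronic energy at B3LYP-D3(BJ)/def2-SVP in the gas phase is 48.8 kcal/mol above the minimum at the reactant end of the path, with C1-C8 at 2.00 Å (bond order 0.34), N7-C6 at 2.53 Å (0.04).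

Which of the two bonds changes before the other? N7-C6 reaches half of its change at 32% of the stretch of the path in which the bonds change, whereas C1-C8 reaches half of its change at 69% of that stretch. Turning to the sequence, the blind forecast that C1-C8 would change before N7-C6 along the path does not hold: along the path C1-C8 lags behind N7-C6. The forecast that the path would run in one stage holds: along the path the bonds change in one stage.

How high is the top? The path's own summit corresponds to a barrier of 50.5 kcal/mol in electronic energy above the minimum at the reactant end of the path at B3LYP-D3(BJ)/def2-SVP in the gas phase. A single-point energy on the same geometries yields a barrier of 49.8 kcal/mol in electronic energy above the minimum at the reactant end of the path at ωB97M-V/def2-TZVP//B3LYP-D3(BJ)/def2-SVP in the gas phase. On the height, the blind forecast of 42.0 kcal/mol for the barrier in electronic energy above the minimum at the reactant end of the path at B3LYP-D3(BJ)/def2-SVP in the gas phase was 8.5 kcal/mol too low.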